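I start with what is drawn. The bromo reaction: `Br/[CH:5]=[CH:9]/[CH:3]=[CH2:1].C[C:2](C=O)=[CH2:7]>>C[C@@:2]1(C=O)[CH2:1][CH:3]=[CH:9][C@H:5](Br)[CH2:7]1`. The methoxy reaction: `CO/[CH:5]=[CH:9]/[CH:3]=[CH2:1].C[C:2](C=O)=[CH2:7]>>CO[C@H:5]1[CH:9]=[CH:3][CH2:1][C@@:2](C)(C=O)[CH2:7]1`. The diene runs C1, C3, C9, C5. C1 is a bare methylene end. C5 carries the group that varies, bromine in one member and methoxy in the other. The partner has its double bond between C2 and C7. C2 carries a methyl group and a formyl group, and C7 is a bare methylene end. Two bonds form, C1-C2 and C5-C7, and they close a six-membered ring. C3-C9 rises to a double bond. C1-C3, C9-C5 and C2-C7 each drop to a single bond. The one change sits directly on C5, an atom that gains a bond. The partner is the same molecule in both members.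

Now I recall the forecast made from these structures. The forecaster reasoned that the oxygen lone pair of the methoxy group would feed the diene. It reasoned that this would raise the diene's occupied frontier orbital and make the diene more nucleophilic toward the aldehyde partner. The forecaster thought that bromine would be a weak lone-pair donor and an inductive withdrawer. Bromine should leave the diene about as reactive as the parent, or slightly less. The forecaster reasoned that this pairing of diene ends and dienophile ends would blunt the methoxy effect somewhat. The forecaster expected the methoxy member to have the lower barrier. It also guessed a definite size for the gap.

Here the level is ωB97M-V/def2-TZVP//B3LYP-D3(BJ)/def2-SVP in the gas phase, energies are told in electronic energy and a barrier is measured from the separated molecules, save where something else is named. On the direction, the blind forecast that the methoxy member would have the lower barrier does not hold: the barrier in electronic energy above the separated molecules at ωB97M-V/def2-TZVP//B3LYP-D3(BJ)/def2-SVP in the gas phase for the bromo member, 20.4 kcal/mol, is lower than that for the methoxy member, 21.5 kcal/mol. The blind forecast of 3.0 kcal/mol for the gap by which the methoxy member would lie below the other, both barriers taken in electronic energy above the separated molecules at ωB97M-V/def2-TZVP//B3LYP-D3(BJ)/def2-SVP in the gas phase, came out 4.1 kcal/mol too large.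

I write the effect down plainly: the barrier in electronic energy above the separated molecules at ωB97M-V/def2-TZVP//B3LYP-D3(BJ)/def2-SVP in the gas phase of the bromo member lies 1.1 kcal/mol below that of the methoxy member. The geometry step gives its own pair of barriers: the barrier in electronic energy above the separated molecules at B3LYP-D3(BJ)/def2-SVP in the gas phase for the bromo member, 13.6 kcal/mol, is lower than that for the methoxy member, 15.1 kcal/mol.

Now I go to the two transition states. The group sits on C5. My next question is the new bond at that carbon, C5-C7. I fix my yardstick: bond orders are Wiberg bond orders in the IAO basis, at B3LYP-D3(BJ)/def2-SVP. The two members are about the same in the C5-C7 distance, the share of its change in bond order that C1-C2 has made and the share of its change in bond order that C5-C7 has made, all at the transition state.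

Then comes C1-C2, at the other end of the diene. C1-C2 at the transition state of the bromo member, 2.49 Å, is longer than that bond at the transition state of the methoxy member, 2.36 Å. I want both distances of each member in view. The optimised bromo structure shows lengths of 2.49 Å for C1-C2 and 2.10 Å for C5-C7 at the transition state of the bromo member. The optimised methoxy structure shows lengths of 2.36 Å for C1-C2 and 2.08 Å for C5-C7 at the transition state of the methoxy member.

I compare the two new bonds inside each member. At the transition state of the bromo member, C5-C7 is further along than C1-C2, and at the transition state of the methoxy member, C1-C2 is less advanced than C5-C7. I place both saddle points on the path: the transition state is early in both members.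

Now the end of the step, the ring product of each member. The reaction energy in electronic energy between the separate, relaxed molecules of the two sides at ωB97M-V/def2-TZVP//B3LYP-D3(BJ)/def2-SVP in the gas phase for the methoxy member, -39.0 kcal/mol, is higher than that for the bromo member, -44.7 kcal/mol.

Does the C1-C2 distance go along with the barrier in this pair?

In this pair the lower barrier in electronic energy above the separated molecules at ωB97M-V/def2-TZVP//B3LYP-D3(BJ)/def2-SVP in the gas phase goes with the longer C1-C2 distance at the transition state.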